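Which groups sit on the reacting atoms of `C/[N:6]=[N+:1](\C)[N-:2]C(=O)C(F)(F)F` and `C[CH:3]=[CH2:7]`? N2 carries a trifluoroacetyl group and a formal negative charge. N1 carries a methyl group and a formal positive charge, and N6 carries a methyl group. C3 carries a methyl group, while C7 is a methylene end. Drawn whole, the step is `C/[N:6]=[N+:1](\C)[N-:2]C(=O)C(F)(F)F.C[CH:3]=[CH2:7]>>C[N:6]1[N:1](C)[N:2](C(=O)C(F)(F)F)[CH2:7][C@H:3]1C`. As drawn, from left to right, this step is a 1,3-dipolar cycloaddition of an azimine to an alkene. Two bonds form, N6-C3 and N2-C7. N6-N1 drops to a single bond, and C3-C7 drops to a single bond. The product holds a five-membered ring.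

How high should the climb be? The forecaster reasoned that the trifluoroacetyl group would stabilise the dipole and sink its highest occupied orbital. The forecaster judged that the frontier gap with a plain alkene would be moderate rather than small. An alkene with no activating group was expected to offer no further help. What should the ring closure release? The forecaster reasoned that trading two pi bonds for two sigma bonds would pay strongly. The forecaster argued that three nitrogen lone pairs on adjacent atoms would eat into that gain. A slightly twisted amide conjugation at N2 was expected to take its share as well.

Any number needs its terms: what follows is electronic energy at ωB97M-V/def2-TZVP on geometries from B3LYP-D3(BJ)/def2-SVP in the gas phase wherever nothing else is named, with each barrier counted from the separated molecules. This step's numbers are for its endo transition state. For the saddle point, the calculation finds a 15.0 kcal/mol barrier in electronic energy above the separated molecules at ωB97M-V/def2-TZVP//B3LYP-D3(BJ)/def2-SVP in the gas phase. As to the height of the climb, the blind forecast of 22.0 kcal/mol for the barrier in electronic energy above the separated molecules at ωB97M-V/def2-TZVP//B3LYP-D3(BJ)/def2-SVP in the gas phase was 7.0 kcal/mol too high.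

Is that the only barrier worth quoting? The first correction brings a 17.0 kcal/mol barrier in electronic energy with zero-point energy above the separated molecules at ωB97M-V/def2-TZVP//B3LYP-D3(BJ)/def2-SVP in the gas phase. Enthalpy comes next, with a 16.0 kcal/mol barrier in enthalpy above the separated molecules at ωB97M-V/def2-TZVP//B3LYP-D3(BJ)/def2-SVP in the gas phase. The free energy then stands as a 30.9 kcal/mol barrier in free energy (harmonic, 1 atm) above the separated molecules at ωB97M-V/def2-TZVP//B3LYP-D3(BJ)/def2-SVP in the gas phase. With the low modes treated apart, the calculation has a 30.7 kcal/mol barrier in free energy (low modes after Grimme, 1 atm) above the separated molecules at ωB97M-V/def2-TZVP//B3LYP-D3(BJ)/def2-SVP in the gas phase. For dissolved species, the standard state is unit molar concentration, the reference at which each free energy is quoted. The two counterparts on that footing are a 29.0 kcal/mol barrier in free energy (harmonic, 1 M) above the separated molecules at ωB97M-V/def2-TZVP//B3LYP-D3(BJ)/def2-SVP in the gas phase and a 28.8 kcal/mol barrier in free energy (low modes after Grimme, 1 M) above the separated molecules at ωB97M-V/def2-TZVP//B3LYP-D3(BJ)/def2-SVP in the gas phase. Going from electronic energy to free energy (low modes after Grimme, 1 M) at B3LYP-D3(BJ)/def2-SVP in the gas phase raises the barrier, counted from the separated molecules, by 13.8 kcal/mol.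

What does the choice of method do to one fixed set of structures? The barrier in electronic energy above the separated molecules in the gas phase, always with the saddle point and the minima on both sides as optimised at B3LYP-D3(BJ)/def2-SVP, comes to 6.2 kcal/mol at B3LYP-D3(BJ)/def2-SVP, 9.3 kcal/mol at M06-2X/6-31G(d), 15.2 kcal/mol at M06-2X/def2-TZVP, 15.6 kcal/mol at ωB97X-D/def2-TZVP and 15.0 kcal/mol at ωB97M-V/def2-TZVP. Line by line, set against B3LYP-D3(BJ)/def2-SVP, M06-2X/6-31G(d)//B3LYP-D3(BJ)/def2-SVP raises the barrier, counted from the separated molecules, by 3.1 kcal/mol, both in electronic energy in the gas phase. In the same comparison, set against B3LYP-D3(BJ)/def2-SVP, M06-2X/def2-TZVP//B3LYP-D3(BJ)/def2-SVP raises the barrier, counted from the separated molecules, by 9.0 kcal/mol, both in electronic energy in the gas phase. Likewise, set against B3LYP-D3(BJ)/def2-SVP, ωB97X-D/def2-TZVP//B3LYP-D3(BJ)/def2-SVP raises the barrier, counted from the separated molecules, by 9.4 kcal/mol, both in electronic energy in the gas phase.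

Where does the step lead? The path ends with a reaction energy in electronic energy between the minima at the two ends of the path at B3LYP-D3(BJ)/def2-SVP in the gas phase that comes to -28.6 kcal/mol. Rescoring yields a reaction energy in electronic energy between the minima at the two ends of the path at ωB97M-V/def2-TZVP//B3LYP-D3(BJ)/def2-SVP in the gas phase that comes to -31.0 kcal/mol. The calculation adds a reaction energy in electronic energy between the separate, relaxed molecules of the two sides at ωB97M-V/def2-TZVP//B3LYP-D3(BJ)/def2-SVP in the gas phase that comes to -45.6 kcal/mol. The blind forecast of -26.0 kcal/mol for the reaction energy in electronic energy between the separate, relaxed molecules of the two sides at ωB97M-V/def2-TZVP//B3LYP-D3(BJ)/def2-SVP in the gas phase was 19.6 kcal/mol too high.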